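What bonds have to change in `C=CC[N+:2](=[CH2:6])[O-:8].CO/[CH:4]=[CH:5]/C>>C=CC[N:2]1[CH2:6][C@@H:4](OC)[C@H:5](C)[O:8]1`, and how high is the barrier to get there?

Start with the bonds that have to be made: C6-C4 forms and O8-C5 forms. Neither exists in the reactants as drawn, and both belong to the same step. Nothing in the drawn structures breaks outright. Alongside the two new bonds, C6-N2 drops to a single bond and C4-C5 drops to a single bond.

Now look at each partner. In `C=CC[N+:2](=[CH2:6])[O-:8]`, N2 carries a formal positive charge and O8 a formal negative charge. N2 is double-bonded to the methylene carbon C6, singly bonded to O8, and also bears an allyl group. So the chain C6, N2, O8 offers two ends, C6 and O8, with N2 in the middle. In `C/[CH:5]=[CH:4]/OC`, C4 and C5 are the two carbons of the double bond. C4 bears the methoxy group and C5 the methyl group, and the two groups are drawn trans.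

Next, join the ends. C6 bonds to C4, the carbon with the methoxy group, and O8 bonds to C5, the carbon with the methyl group. Count round the product `C=CC[N:2]1[CH2:6][C@@H:4](OC)[C@H:5](C)[O:8]1`: N2, C6, C4, C5, O8 and back to N2, a ring of five atoms. Three of those atoms come from one partner and two from the other. N2 stays bonded to O8, so the ring holds a nitrogen-oxygen link, and N2 and O8 are drawn neutral. C4 and C5 are stereocentres in the product. The terminal double bond of the allyl group stands unchanged in the product.

At the saddle point the reacting atoms form a ring of five atoms, and its shape is endo. Endo and exo go by the alkene's methyl group here, and not by its ether group. The height of that saddle point is the next thing to ask about.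

Energies are electronic, at B3LYP-D3(BJ)/def2-SVP; the barrier is counted from the complex of the two partners; each number in a solvent rests on single points at the gas-phase geometries and is set against the gas phase; 0.5 kcal/mol or less counts as about the same. The calculation gives a barrier of 21.6 kcal/mol in the gas phase for this step. In acetonitrile the conductor-like model raises the barrier by 1.3 kcal/mol and SMD raises it by 0.7 kcal/mol. In toluene the conductor-like model raises the barrier by 0.7 kcal/mol and SMD raises it by 0.2 kcal/mol: the second counts as about the same as in the gas phase. Acetonitrile leaves the barrier 0.6 kcal/mol above where toluene leaves it, both in the conductor-like model. The charges are IAO charges. The labelled atoms are N2, C6 and O8 of `C=CC[N+:2](=[CH2:6])[O-:8]` and C4 and C5 of `C/[CH:5]=[CH:4]/OC`, and the bonds that change at them are C6-C4 and O8-C5, which form, and C6-N2 and C4-C5, which each drop to a single bond. At the transition state the labelled atoms bear 0.43 e less charge, signs aside, than at the reactant end of the path. Of every 100 steps computed alike whose labelled atoms bear over 0.10 e less charge, signs aside, at the transition state, acetonitrile in the conductor-like model lowers the barrier in 31, leaves it about the same in 36 and raises it in 33: this step is one of the 33 with the higher barrier; in SMD acetonitrile raises this step's barrier.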